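Rings first. In `[C:2]([NH:4][c:1]1sc(C)cn1)(/C(=C/C1CCCC1)c1ccc(S(=O)(=O)C)cc1)=[O:3]`, case A, I see a thiazole ring, a benzene ring and a cyclopentane ring. The thiazole carries a methyl group on the carbon next to its sulfur. Its C1 sits between ring sulfur and ring nitrogen, and C1 is bonded to the amide nitrogen N4. N4 holds H4 and the carbonyl carbon C2, which bears O3. C2 leads on to an alkene carbon. That carbon carries the benzene ring, with a methylsulfonyl group opposite the attachment point. The other alkene carbon carries the cyclopentane ring.

In `C(Cn1c2cc(Cl)ccc2sc1=O)(=O)N1CC[CH:6]([C:10]([NH:12][c:9]2oc3c(n2)cc(cc3)Cl)=[O:7])[CH2:8]C1`, case B, I see a benzoxazole, a piperidine and a benzothiazolone. Chlorine sits on the benzene part of the benzoxazole and of the benzothiazolone. The benzoxazole carbon C9 lies between ring oxygen and ring nitrogen, and it is bonded to the amide nitrogen N12. N12 holds H12 and the carbonyl carbon C10, which bears O7. C10 is bonded to C6 of the piperidine, and C8 is a ring neighbour of C6. The piperidine nitrogen sits opposite C6. It carries a carbonyl group, then a methylene group, then the ring nitrogen of the benzothiazolone.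

Each shows a turn around the bond from carbon to nitrogen of an N-aryl amide. The moving part looks alike in both drawings. A carbonyl carbon meets a nitrogen that holds a hydrogen and a ring carbon. That ring carbon is flanked by ring nitrogen and another ring heteroatom. Here the drawings part. C2 has an alkene carbon as its remaining partner, and C10 has C6, a saturated ring carbon. Sulfur lies beside C1, and oxygen lies beside C9.

The origin of the coordinates and energies is a neural network potential named OrbMol v2. I take case A and watch its carbonyl oxygen. The side of O3 of case A is held by C1 at the start and by H4 at the end. C2-N4 of case A is 1.37 Å at the start, 1.46 Å at the transition state and 1.39 Å at the end. C1-N4 of case A turns as well on the way.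

Energies are gas-phase electronic energy, counted from the starting minimum. The path asks for a climb of 17.6 kcal/mol to the saddle point for case A. One starting conformer of each molecule was followed. The step of case A ends 3.0 kcal/mol above its start.

I turn to the other molecule. H12 and C9 of case B trade places: H12 is on the side of O7 at the start, C9 at the end. At the saddle point the torsion O7-C10-N12-H12 of case B comes to 61°; it is about 10° at the start and about 140° at the end. At the saddle point the torsion O7-C10-N12-C9 of case B comes to -81°; it is about -175° at the start and about -5° at the end. At the saddle point H12 and C9 of case B straddle the carbonyl plane and lean toward O7. I check the bonds at the carbonyl carbon. At the start C10-N12 of case B is 1.39 Å, at the saddle point 1.45 Å, at the end 1.39 Å. C10-O7 of case B goes from 1.22 Å at the start to 1.20 Å at the saddle and to 1.21 Å at the end. C10-C6 of case B goes from 1.52 Å at the start to 1.51 Å at the saddle and to 1.53 Å at the end. I keep reading outward. The angle sum at N12 of case B moves from 360° through about 350° in the transition structure to 352°. N12-C9 of case B turns as well on the way. A turn about C10-C6 of case B comes with the motion. The dihedral angle O7-C10-C6-C8 of case B reads -143° at the saddle, against about -120° at the start and about -155° at the end.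

I now find a saddle point 11.3 kcal/mol above the start for case B. Counted from the start, the final form of case B is 1.6 kcal/mol higher. I also note a return barrier of case B of 9.7 kcal/mol.

The potential aims to copy ωB97M-V/def2-TZVPD. I keep that origin in mind. Each molecule has a single computed saddle point here, and more may exist. I set the barriers side by side. The barrier of case A is 6.3 kcal/mol higher than that of case B. I look back at the drawings: the alkene carbon and C6, the sulfur and the oxygen, the rings further out. These are different molecules, so a gap in barrier need not come from the axis alone.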